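Which groups sit on the reacting atoms of `[H]/[N:1]=[C:6](/C)[C:5](C)(N)[OH:3]>>C[C:6]1([OH:3])[NH:1][C:5]1(C)N`? In the reactant, a single open-chain molecule, C6 bears a methyl group and is joined by a double bond to N1, which carries one hydrogen. Its neighbour C5 bears a methyl group, an amino group and the hydroxyl oxygen O3. In this step, as in every member of its class, a carbon-nitrogen bond forms, a carbon-oxygen bond forms, a carbon-oxygen bond breaks and a carbon-nitrogen double bond becomes a single bond; the members are steps that start from one molecule, all from a public data set and recomputed here. In the steps of one class the same bonds change and the same ones share an atom; the members have at most 9 non-hydrogen atoms.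

Which bonds change between the labelled atoms? Two bonds form and one breaks. C5-O3 breaks and C6-O3 forms, which carries the hydroxyl group from C5 to its neighbour C6. C5-N1 forms, and C6-N1 drops to a single bond.

What shape do the reacting atoms take on the way? At the saddle point they form a ring of four atoms: C5, N1, C6 and O3.

What is new in the product, `C[C:6]1([OH:3])[NH:1][C:5]1(C)N`, an isomer of the reactant? It holds a three-membered ring of C5, C6 and N1. In that ring N1 bears one hydrogen, C6 bears the methyl group and the hydroxyl group, and C5 bears the methyl group and the amino group.

The geometries come from B3LYP-D3(BJ)/def2-SVP; the barriers, electronic energies in the gas phase, count from the minimum at the reactant end of the path. The barrier of this step: 54.8 kcal/mol at B3LYP-D3(BJ)/def2-SVP; 56.0 kcal/mol at ωB97M-V/def2-TZVP; the move, +1.2 kcal/mol. Of its class 74 steps are computed alike: for them that move has a median of +0.9 kcal/mol, and eight of ten lie between -3.3 kcal/mol and +3.1 kcal/mol: this step lies inside that span. The class's median move, +0.9 kcal/mol, is smaller than the allowance, so it is the allowance that counts; for a next step of this class computed alike, add the class's median to its barrier at B3LYP-D3(BJ)/def2-SVP and allow 4.2 kcal/mol either way for the barrier at ωB97M-V/def2-TZVP: it held in eight of ten or more of these steps. This step's own barriers, 54.8 kcal/mol at B3LYP-D3(BJ)/def2-SVP and 56.0 kcal/mol at ωB97M-V/def2-TZVP, differ by 1.2 kcal/mol; the sum with the median, 55.7 kcal/mol, is 0.3 kcal/mol off, within the allowance. This step is itself among the 74 steps counted.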